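The heavy atoms of the bonds to be made and broken are labelled on the drawn step: `[CH3:1][OH:3].CCC/[N:8]=[CH:6]/c1ccccc1>>[CH2:1]=[O:3].CCC[NH:8][CH2:6]c1ccccc1`. The step drawn here, read from left to right, is an uncatalysed transfer of two hydrogens from an alcohol to an imine.

On the left stand methanol, `[CH3:1][OH:3]`, and the imine `CCC/[N:8]=[CH:6]/c1ccccc1`, which is built from benzaldehyde and propylamine. On the right stand formaldehyde, `[CH2:1]=[O:3]`, and the amine `CCC[NH:8][CH2:6]c1ccccc1`, which carries a benzyl group and a propyl chain on its nitrogen. Two bonds are new on the product side, H1-C6 and H3-N8, and two are gone, H1-C1 and O3-H3. C1-O3 rises to a double bond, and C6-N8 drops to a single bond. In methanol, C1 is a methyl carbon: it holds O3 and three hydrogens, and H1 is one of the three. O3 holds C1 and H3. In the imine, C6 carries the phenyl ring and one hydrogen, and N8 carries the propyl chain. The two atoms that lose a hydrogen, C1 and O3, are bonded to each other, and so are the two atoms that take one up, C6 and N8.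

Each reaction energy is taken between the separate, relaxed molecules of the two sides; both levels are run on one set of geometries, from B3LYP-D3(BJ)/def2-SVP; all energies are electronic energies in the gas phase. For this step the calculation gives a reaction energy of 3.5 kcal/mol at B3LYP-D3(BJ)/def2-SVP and of 4.0 kcal/mol at ωB97M-V/def2-TZVP, a shift of +0.5 kcal/mol. Among the 168 steps counted for this class, shifts run from +0.2 kcal/mol to +2.8 kcal/mol in eight cases of ten, with a median of +1.7 kcal/mol; this step is among those counted and lies inside that span. With a further step of this class in hand, the estimate of the reaction energy at ωB97M-V/def2-TZVP is the value at B3LYP-D3(BJ)/def2-SVP plus 1.7 kcal/mol, usually to within 1.5 kcal/mol (how far that span reaches from its median); that margin is on the change of level alone. Worked on this step, 3.5 kcal/mol plus 1.7 kcal/mol makes 5.2 kcal/mol, against 4.0 kcal/mol at ωB97M-V/def2-TZVP, a gap of 1.2 kcal/mol, inside the margin.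

How often such an estimate holds was counted on some computed cases of the class; for further cases it may hold less often.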